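How does a thiocyanate group bound through sulfur at one end of an allyl unit come to be bound through nitrogen at the other end?

That can be answered atom by atom, so let us start at the reactant end of the path, with the step as drawn: `CC/[CH:2]=[CH:7]/[CH2:8][S:4][C:3]#[N:5]>>CC[C@@H:2]([CH:7]=[CH2:8])[N:5]=[C:3]=[S:4]`. On the left, C8 is a methylene carbon carrying S4, and S4 is bonded to C3, the carbon of the cyano group, whose other atom is N5. C8 is also bonded to C7, and C7 is double-bonded to C2, which bears the ethyl group. So the chain N5, C3, S4, C8, C7, C2 runs through six atoms, with N5 and C2 at its two ends, and nothing joins those two atoms yet. On the right, C2 carries the ethyl group, C7 and N5. C7 is double-bonded to C8, now a methylene end, and C3 has a double bond to N5 and another to S4.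

The step drawn here, read from left to right, is a [3,3]-sigmatropic rearrangement of an allylic cyanate or thiocyanate to an isocyanate or isothiocyanate.

Now compare the two sides. N5-C2 forms and S4-C8 breaks. C8-C7 rises to a double bond, C7-C2 drops to a single bond, and C3-S4 rises to a double bond. N5-C3 is drawn triple on the left and double on the right. At the transition state the reacting atoms form a ring of six atoms, the six of that chain.

To follow the path we need a common footing. Here, energies are given in electronic energy at B3LYP-D3(BJ)/def2-SVP in the gas phase, unless something else is named, and a barrier is counted from the minimum at the reactant end of the path. Also, by bond order is meant the Wiberg bond order in the IAO basis.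

Where does the transition state lie? The transition state lies at 48% of the stretch of the path in which the bonds change. As for the bond orders, the two forming and breaking bonds have made 48% of their change in bond order at the transition state, on average: by that measure (under 40% early, over 60% late) it is central; where it lies on the way, in per cent of the stretch, is another measure.

Now look at N5-C2 and S4-C8 at that saddle point. 48% of the way along the stretch of the path in which the bonds change the electronic energy at B3LYP-D3(BJ)/def2-SVP in the gas phase lies 16.7 kcal/mol above the minimum at the reactant end of the path; N5-C2 measures 2.16 Å (bond order 0.28), S4-C8 measures 2.63 Å (0.30). For this climb the calculation gives a barrier in electronic energy above the minimum at the reactant end of the path at B3LYP-D3(BJ)/def2-SVP in the gas phase that comes to 16.7 kcal/mol. Beside it stands a barrier in electronic energy above the minimum at the reactant end of the path at ωB97M-V/def2-TZVP//B3LYP-D3(BJ)/def2-SVP in the gas phase that comes to 25.1 kcal/mol.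

Do S4-C8 and N5-C2 change together, or one after the other? Along the path S4-C8 changes before N5-C2. Bond by bond, S4-C8 is half changed at 35% of the stretch of the path in which the bonds change, and N5-C2 is half changed at 61% of that stretch. Which of the two has come further at the transition state? At the transition state, N5-C2 is less advanced than S4-C8. For the path as a whole, along the path the bonds change in one stage.

Look again at N5-C2 and S4-C8. 97% of the way along the stretch of the path in which the bonds change the electronic energy at B3LYP-D3(BJ)/def2-SVP in the gas phase lies 1.4 kcal/mol below the minimum at the reactant end of the path; N5-C2 measures 1.51 Å (bond order 0.89), S4-C8 measures 3.19 Å (0.02). The point at 97% of that stretch is not the path's end: its energy stands 9.1 kcal/mol above the minimum at the product end of the path. The computed step as a whole has a reaction energy in electronic energy between the minima at the two ends of the path at B3LYP-D3(BJ)/def2-SVP in the gas phase that comes to -10.5 kcal/mol. B3LYP-D3(BJ)/def2-SVP puts this step's reaction energy too low: on the same geometries ωB97M-V/def2-TZVP gives -3.3 kcal/mol.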